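The groups around the reacting atoms can be read off `O(CC)C([C@@](C[C:7](C(OCC)=O)=[CH2:6])(CC)O)=O.F[C:5](F)F>>CCOC(=O)[C:7]([CH2:6][C:5](F)(F)F)C[C@](O)(C(=O)OCC)CC`: C7 carries an ester group and a methylene link to a carbon bearing a hydroxyl group, an ethyl group and a second ester group, C6 is the terminal methylene carbon doubly bonded to C7, and C5 carries three fluorine atoms. The change drawn is an attack of a carbon radical on the methylene end of an alkene that bears a carbonyl group. C6-C5 forms, and C6-C7 becomes single. In the product, C7 bears the radical centre beside its ester group.

The forecaster reasoned that attack at the methylene end would be easy. It expected the step to release much energy because the strong sigma bond gained would outweigh the pi bond lost. The trifluoromethyl radical was thought to be highly reactive and electrophilic. The forecaster reasoned that the ester group would slightly weaken the polar attraction, and that the alkyl substituent on C7 would offset this. Conjugation in the forming radical should lower the barrier. The forecaster reasoned that weak contacts between the partners would be lost in the attack geometry, and that this would add to the barrier. With so much energy released, the transition state should be early and C5 should sit far from C6.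

The optimised transition state has C6-C5 at 2.51 Å at the transition state, with C6-C7 of length 1.34 Å at the saddle. For comparison, the reactant has C6-C7 at 1.33 Å at the path's reactant end. The product has C6-C7 measuring 1.49 Å at the path's product end, with a C6-C5 separation of 1.52 Å at the product end. The blind guess of 2.38 Å for C6-C5 at the saddle point turned out 0.13 Å too short.

Structures and energies were produced by a neural network potential, OrbMol v2. Energies are gas-phase electronic energy, measured from the two partners' complex. The climb to the transition state comes out as a 1.4 kcal/mol barrier. The blind guess of 3.5 kcal/mol for the barrier turned out 2.1 kcal/mol too high. For the step as a whole, the calculation finds a -43.0 kcal/mol reaction energy between the path's two minima. A single arrangement and conformer of the partners was followed, and a lower one is not ruled out. The potential imitates ωB97M-V in def2-TZVPD.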